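I start with what is drawn. The first molecule is `CCC(=O)[N-:8][N+:1](C)=[CH2:6]`. N8 carries a formal negative charge and a propionyl group. N1 stands next to it with a formal positive charge and a methyl group. C6 is a bare methylene, double-bonded to N1. The second molecule is `COC[C:3]#[CH:4]`. C3 and C4 are joined by a triple bond. C3 carries a methoxymethyl group. C4 carries one hydrogen. So the first molecule offers the ends N8 and C6, and the alkyne offers the ends C3 and C4. I see two ways to pair them.

I take one pairing and write it out. The substituted carbon at nitrogen path is drawn as `CCC(=O)[N-:8][N+:1](C)=[CH2:6].COC[C:3]#[CH:4]>>CCC(=O)[N:8]1[N:1](C)[CH2:6][CH:4]=[C:3]1COC`. Here C6-C4 forms and N8-C3 forms. The methoxymethyl group ends up on the ring carbon bonded to N8.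

Now the other pairing. The substituted carbon at carbon path is drawn as `CCC(=O)[N-:8][N+:1](C)=[CH2:6].COC[C:3]#[CH:4]>>CCC(=O)[N:8]1[N:1](C)[CH2:6][C:3](COC)=[CH:4]1`. Here C6-C3 forms and N8-C4 forms. The methoxymethyl group ends up on the ring carbon bonded to C6.

On both paths C6-N1 drops to a single bond. In each product C3 and C4 stay joined by a double bond. The two products differ in the place of that one group.

What would one expect from the structures alone? The forecaster reasoned that the positive N1 would make C6 the electrophilic end. It reasoned that the methoxymethyl group would act like a small alkyl donor. The forecaster expected that the bond from C6 to the alkyne would form first. The forecaster expected that the alkyne carbon left with partial positive charge should be the one best able to carry it. The forecaster reasoned that bonding C6 to C4 would put that charge on the substituted C3. The forecaster reasoned that the group on C3 would stabilize it there. Bonding C6 to C3 would leave the charge on the unsubstituted C4, which would be less favorable. The forecaster expected that the substituted carbon at nitrogen path would have the lower barrier.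

Here the level is ωB97M-V/def2-TZVP//B3LYP-D3(BJ)/def2-SVP in the gas phase, energies are told in electronic energy and a barrier is measured from the separated molecules, save where something else is named. The blind forecast that the substituted carbon at nitrogen path would have the lower barrier does not hold: the barrier in electronic energy above the separated molecules at ωB97M-V/def2-TZVP//B3LYP-D3(BJ)/def2-SVP in the gas phase on the substituted carbon at carbon path, 12.5 kcal/mol, and that on the substituted carbon at nitrogen path, 11.6 kcal/mol, are about the same.

Now I walk to each transition state. Bond orders are Wiberg bond orders in the IAO basis and charges are IAO charges, at B3LYP-D3(BJ)/def2-SVP. I begin with the two forming bonds of the substituted carbon at carbon path. The two forming bonds have made 24% of their change in bond order on average at the transition state of the substituted carbon at carbon path. C6-C3 and N8-C4 are about equally far along at the transition state of the substituted carbon at carbon path. I turn to the substituted carbon at nitrogen path and ask the same thing. The two forming bonds have made 26% of their change in bond order on average at the transition state of the substituted carbon at nitrogen path. Where do these two saddle points stand on their paths? The transition state is early in both paths.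

I set the two barriers side by side. The barrier in electronic energy above the separated molecules at ωB97M-V/def2-TZVP//B3LYP-D3(BJ)/def2-SVP in the gas phase of the substituted carbon at nitrogen path and that of the substituted carbon at carbon path lie 0.9 kcal/mol apart, which counts as about the same. I commit to that verdict. The substituted carbon at nitrogen path and the substituted carbon at carbon path lie too close to name a winner.

How do the two transition states compare? I take the balance between the forming bonds. The synchronicity at the transition state of the substituted carbon at carbon path, 0.90, is larger than that at the transition state of the substituted carbon at nitrogen path, 0.75. Next I take the charge on the nitrogen end. The charge on N8 at the transition state of the substituted carbon at nitrogen path, -0.34 e, is more negative than that at the transition state of the substituted carbon at carbon path, -0.31 e.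

Now the energy of the whole reaction. The reaction energy in electronic energy between the separate, relaxed molecules of the two sides at ωB97M-V/def2-TZVP//B3LYP-D3(BJ)/def2-SVP in the gas phase on the substituted carbon at carbon path, -65.3 kcal/mol, and that on the substituted carbon at nitrogen path, -65.4 kcal/mol, are about the same.

One more look at the two barriers. The barrier in electronic energy above the separated molecules at B3LYP-D3(BJ)/def2-SVP in the gas phase on the substituted carbon at nitrogen path, 6.4 kcal/mol, is lower than that on the substituted carbon at carbon path, 7.7 kcal/mol.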